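`C[S@:6]([CH2:4][C:1](C=O)=[CH2:9])=[O:3]>>C[S:6][O:3][CH2:9][C:1](C=O)=[CH2:4]`

`CC(C)O[C:1](=[CH2:9])[CH2:4][S@@:6](C)=[O:3]>>CC(C)O[C:1]([CH2:9][O:3][S:6]C)=[CH2:4]`

The two reactions shown share their class: either one, taken from left to right as drawn, is a [2,3]-sigmatropic rearrangement of an allylic sulfoxide or selenoxide (the Mislow-Evans type).

Both the formyl member and the isopropoxy member contain the same three-carbon allyl unit, with the same methyl-bearing sulfur S6 attached to it. On the left-hand side of each reaction, S6 carries O3 and is bonded to the methylene carbon C4; C4 is bonded to C1, and C1 is double-bonded to the terminal methylene carbon C9. On the right-hand side, S6 is bonded to O3, O3 to C9, and C4 is the terminal methylene carbon. The right-hand side has one bond that the left-hand side lacks, C9-O3, and lacks one that the left-hand side has, C4-S6. S6-O3 is double as drawn on the left and single on the right; C9-C1 is double on the left and single on the right; C1-C4 is single on the left and double on the right. The one group changed is the substituent on C1: a formyl group in the formyl member, an isopropoxy group in the isopropoxy member. On both sides it stands on C1, an atom of the C1-C4 and C9-C1 bonds, next to C4 and C9, the carbons of the bonds that break and form.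

Reactants and products keep the structures optimised at B3LYP-D3(BJ)/def2-SVP, at whichever level their energy is computed; two reaction energies within 1.0 kcal/mol of each other are too close to call; otherwise the more negative one is named as the lower; what is compared throughout is the electronic reaction energy in the gas phase; both reaction energies are defined alike: the difference between the reactant and the product, each at its lowest located minimum, with the left-hand side subtracted. The formyl member's reaction energy at M06-2X/def2-TZVP amounts to 1.6 kcal/mol, the isopropoxy member's to 0.8 kcal/mol; the two differ by 0.8 kcal/mol: too close to call. At ωB97M-V/def2-TZVP, 3.5 kcal/mol is computed as the reaction energy of the formyl member, 2.4 kcal/mol as that of the isopropoxy member; the isopropoxy member's reaction energy is the lower of the two, by 1.1 kcal/mol. On paper, the isopropoxy member's reaction forwards and the formyl member's backwards add up to an exchange, whose energy is the isopropoxy member's reaction energy less the formyl member's. The step from M06-2X/def2-TZVP to ωB97M-V/def2-TZVP changes the reaction energy of the formyl member by +1.9 kcal/mol and that of the isopropoxy member by +1.6 kcal/mol; the difference reads -0.8 kcal/mol at M06-2X/def2-TZVP and -1.1 kcal/mol at ωB97M-V/def2-TZVP and so changes by 0.3 kcal/mol. Within the class (155 counted pairs from 130 reactions), a pair's difference changes by a median of 0.3 kcal/mol, against 1.7 kcal/mol for a reaction energy alone, both as sizes; in eight pairs out of ten the change is 0.5 kcal/mol or less; a lower member can be named at M06-2X/def2-TZVP in 96 pairs: at ωB97M-V/def2-TZVP the same member is lower in 83, the other in none, and the call is too close in 13; this pair is one of the pairs counted for the class. Given a further pair from this class, take the difference as it stands at M06-2X/def2-TZVP and use that value at ωB97M-V/def2-TZVP: eight pairs out of ten stay within 0.5 kcal/mol; of the 96 ranked pairs the ranking survives in 83; one reaction energy alone shifts by 1.7 kcal/mol in the median, at least double the 0.3 kcal/mol of a difference; the counts compare one setting with the other and give no verdict on either level. For this pair the rule is off by 0.3 kcal/mol, a miss within the 0.5 kcal/mol that covers eight pairs in ten; the call is too close at M06-2X/def2-TZVP; at ωB97M-V/def2-TZVP the lower reaction energy belongs to the isopropoxy member.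

How often such an estimate holds was counted on some computed cases of the class; for further cases it may hold less often.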